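The forecaster, on seeing these structures, would think of the one new bond that they demand. The step as drawn is `c1[c:4](O[C@H](c2c(ccc(F)c2Cl)Cl)C)[cH:6][cH:8]c(c1C)/C=C/C(O)=O.[CH3:2]>>C1(/C=C/C(=O)O)=[CH:8][C@H:6]([CH3:2])[C:4](O[C@@H](C)c2c(ccc(c2Cl)F)Cl)C=C1C`. The drawing shows an attack of a small carbon radical on a ring carbon of a six-membered aromatic ring. The substrate offers C6, a ring carbon that carries one hydrogen, and the methyl radical brings C2. In the product C6 bears both that hydrogen and C2, C4-C6 and C6-C8 are drawn as single bonds, and the unpaired electron is drawn on C4, the carbon with the ether oxygen.

The forecaster reasoned that a strong new sigma bond at C6 would outweigh the loss of the intact aromatic ring. The step should then be clearly exothermic, with an early transition state. The forecaster expected the unpaired electron of the adduct to spread over C4, C8 and the ring carbon bearing the methyl group. The forecaster argued that the oxygen lone pair at C4 and that alkyl group should each help to stabilise the developing radical. The electronic barrier should therefore lie under that of plain benzene. Zero-point energy would add to it. The forecaster judged that the entropy lost when two separate species combine would be the main contribution to the free energy barrier. The forecaster expected the forming C6-C2 bond to be long at an early transition state, with C6 only starting to pyramidalise.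

The energies below rest on one convention: counting starts at the separated molecules, in gas-phase free energy (low modes after Grimme, at 298 K and 1 atm). The origin of geometries and energies is the neural network potential OrbMol v2.

The height of the step comes out as a barrier of 21.0 kcal/mol. The blind forecast of 16.5 kcal/mol for the barrier lay 4.5 kcal/mol too low. The balance between the two sides of the drawn equation is a reaction energy of -0.3 kcal/mol, between the separate, relaxed molecules of both sides. One starting conformer underlies the barrier.

The geometry comes next, beginning with the ring bonds around C6. The substrate has C4-C6 measuring 1.39 Å at the reactant end and C6-C8 at 1.38 Å in the path's first minimum. The saddle point shows a C4-C6 separation of 1.42 Å in the transition structure and C6-C8 at 1.41 Å in the transition state. The adduct has C4-C6 measuring 1.50 Å at the end of the path and C6-C8 at 1.50 Å at the path's product end.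

The remaining question concerns the new bond itself. The adduct has C6-C2 at 1.55 Å at the path's product end. The saddle point shows C6-C2 measuring 2.16 Å at the transition state. The guess of 2.29 Å for C6-C2 ended up 0.13 Å too long. The potential approximates ωB97M-V/def2-TZVPD. A fit to DFT on steps of this kind raised the energy of the separated reactants by four tenths of a kcal/mol.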